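Question: for the loss of carbon monoxide from `C=CC(=O)C(=O)NO`, what would somebody forecast from the structures alone, and how does each item of that forecast stand against the calculation?

The forecaster could see the drawn structures, the list of bonds that change, the level and the medium. It could see no energy, no distance and no bond order. The labelled reaction is `C=C[C:6](=O)[C:1](=[O:8])[NH:5]O>>[O+:8]#[C-:1].C=C[C:6](=O)[NH:5]O`. In the reactant the ketone carbon C6 carries a vinyl group and an oxygen and is joined to the amide carbon C1. C1 carries O8 and the nitrogen N5, and N5 carries a hydrogen and a hydroxyl group. On the way to the products N5-C6 forms, C1-C6 breaks and N5-C1 breaks. C1 leaves with O8 as `[C-:1]#[O+:8]`, and what remains is `C=C[C:6](=O)[NH:5]O`. The three atoms N5, C1 and C6 make up a three-membered ring at the transition state, and O8 stands outside that ring.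

The forecaster pictured a shift of the nitrogen from one carbon to its neighbour, with N5 bridging both carbons on the way. It reasoned that such a shift should be costly, since the nitrogen would have to bond in part to two carbons at once while the carbonyl groups are disturbed. The forecaster thought that the ketone oxygen could help somewhat by taking up electron density as N5 comes near. It reasoned also that the hydroxyl group on N5 should make the lone pair of the nitrogen harder to use. The vinyl group was expected to stay a spectator. The forecaster judged that the bridged arrangement would decide the barrier, whatever the stability of the departing carbon monoxide. For the geometry, the forecaster argued that C1-C6 should be strongly stretched at the saddle point, since the departing fragment would have to be separated already for the new bond to form. It expected N5-C1 to be stretched to a smaller degree, with the nitrogen about midway between the two carbons. With both breaking bonds advanced and the forming bond still long, the forecaster concluded that the transition state would be central.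

Now the calculation, geometry before energy. The carbon-carbon bond of the ring starts with a C1-C6 distance of 1.54 Å at the reactant end of the path, and the optimised saddle point has a C1-C6 distance of 1.58 Å at the transition state. On this bond, the forecast of 2.05 Å for C1-C6 is 0.47 Å longer than the calculated value. The bond from the nitrogen to the amide carbon comes next: it has an N5-C1 distance of 1.34 Å at the reactant end of the path and then an N5-C1 distance of 1.84 Å at the transition state. The forecast of 1.75 Å for N5-C1 is 0.09 Å shorter than the calculated value and counts as a hit. The third side of the ring is the new bond, for which the computed structures show an N5-C6 distance of 1.65 Å and an N5-C6 distance of 1.37 Å at the product end of the path.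

How far has each bond come? A convention is needed here: by bond order is meant the Wiberg bond order in the IAO basis, by charge the IAO charge, at B3LYP-D3(BJ)/def2-SVP. In these terms N5-C1 has made 64% of its change in bond order at the transition state, and N5-C6 has made 54% of its change in bond order. For the carbon-carbon bond, C1-C6 has made 15% of its change in bond order. The two breaking bonds can be set side by side: the bond order of N5-C1 at the transition state, 0.47, is smaller than that of C1-C6, 0.78. The bond to O8, outside the ring, shows a bond order of 2.19 for C1-O8 at the transition state. Over the ring as a whole, on average the three forming and breaking bonds stand at 44% of their change in bond order, and the calculation assigns a synchronicity of 0.67 at the transition state. As to where the saddle point lies on the path, the blind forecast that the transition state would be central holds: the saddle point is central.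

What remains is the energy, and for it the level is ωB97M-V/def2-TZVP//B3LYP-D3(BJ)/def2-SVP in the gas phase and the energies are given in electronic energy, unless something else is named; a barrier is counted from the minimum at the reactant end of the path. The two ends of the path are separated by a reaction energy of 1.7 kcal/mol in electronic energy between the minima at the two ends of the path at ωB97M-V/def2-TZVP//B3LYP-D3(BJ)/def2-SVP in the gas phase. For the climb itself, keeping the structures of the saddle point and of the minima on both sides as B3LYP-D3(BJ)/def2-SVP gave them, the barrier in electronic energy above the minimum at the reactant end of the path in the gas phase is 65.1 kcal/mol at B3LYP-D3(BJ)/def2-SVP, 62.8 kcal/mol at M06-2X/def2-TZVP and 61.9 kcal/mol at ωB97M-V/def2-TZVP. Regarding its height, the blind forecast of 58.0 kcal/mol for the barrier in electronic energy above the minimum at the reactant end of the path at ωB97M-V/def2-TZVP//B3LYP-D3(BJ)/def2-SVP in the gas phase lies 3.9 kcal/mol under the calculated value.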